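The question: trace the reaction below along its path from the reactant end to the product end, and state where the transition state lies and how high the barrier is.

The reactant end comes first, with every bond still as drawn on the left of `[CH:5]#[N+:3][S-:9].c1cc([C:8]2=[CH:6]CCC2)ccn1>>c1cc([C@@:8]23CCC[C@@H:6]2[S:9][N:3]=[CH:5]3)ccn1`. As drawn, from left to right, this step is a 1,3-dipolar cycloaddition of a nitrile sulfide to an alkene.

The sulfur-bearing partner is a chain of three heavy atoms. C5 bears one hydrogen and is triply bonded to N3, and N3 is singly bonded to S9. N3 carries the formal positive charge and S9 the formal negative charge. The other partner is a five-membered carbon ring with one double bond, C8-C6. C6 bears one hydrogen. C8 bears a pyridine ring, attached through the ring carbon opposite the nitrogen.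

Comparing the two sides of the reaction, two bonds form: C5-C8 and S9-C6. They join the ends of the chain to the two carbons of the double bond, so a new five-membered ring closes, made of C5, N3, S9, C6 and C8. This ring shares C8-C6 with the carbon ring. On the right, C8-C6 is a single bond, C5-N3 is a double bond, and the formal charges are gone. C8 is then bonded to four carbons: C5, C6, a methylene carbon of its ring and a carbon of the pyridine ring. C6 keeps its hydrogen and now bears S9.

For what comes next, energies are given in electronic energy at B3LYP-D3(BJ)/def2-SVP in the gas phase, unless something else is named, and a barrier is counted from the complex of the two partners. Further, by bond order is meant the Wiberg bond order in the IAO basis, by charge the IAO charge.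

Where on the path does the transition state lie? The transition state comes at 33% of the stretch of the path in which the bonds change. Judged by how far the bond changes have come, the transition state is early. The atom pairs to watch are C5 with C8 and S9 with C6. At 33% of the stretch of the path in which the bonds change the electronic energy at B3LYP-D3(BJ)/def2-SVP in the gas phase is 11.6 kcal/mol above the complex of the two partners, with C5-C8 at 2.24 Å (bond order 0.27), S9-C6 at 2.74 Å (0.27).

How high is the climb to that point? It comes out as a barrier of 11.6 kcal/mol in electronic energy above the complex of the two partners at B3LYP-D3(BJ)/def2-SVP in the gas phase. Beside it stands a barrier of 14.2 kcal/mol in electronic energy above the complex of the two partners at ωB97M-V/def2-TZVP//B3LYP-D3(BJ)/def2-SVP in the gas phase. The path runs in one stage.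

What do C5-C8 and S9-C6 look like once the path has passed the transition state? At 76% of the stretch of the path in which the bonds change the electronic energy at B3LYP-D3(BJ)/def2-SVP in the gas phase is 10.7 kcal/mol below the complex of the two partners, with C5-C8 at 1.64 Å (bond order 0.86), S9-C6 at 2.40 Å (0.75). At 76% of that stretch the path is not yet at its end: the energy there lies 24.1 kcal/mol above the minimum at the product end of the path. The step as a whole comes with a -34.8 kcal/mol reaction energy in electronic energy between the minima at the two ends of the path at B3LYP-D3(BJ)/def2-SVP in the gas phase. B3LYP-D3(BJ)/def2-SVP puts this step's reaction energy too high: on the same geometries ωB97M-V/def2-TZVP gives -44.3 kcal/mol.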